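`FC(F)(F)O[C:1]1=[C:2](Cl)[C:6](=[O:7])[C:8](=[O:10])[O:3]1>>[O+:10]#[C-:8].FC(F)(F)O[C:1](=[O:3])[C:2](Cl)=[C:6]=[O:7]`

`Fc1ccc([C:1]2=[C:2](Cl)[C:6](=[O:7])[C:8](=[O:10])[O:3]2)cc1>>[O+:10]#[C-:8].Fc1ccc([C:1](=[O:3])[C:2](Cl)=[C:6]=[O:7])cc1`

Read from left to right, both reactions drawn here are of one class: each is a loss of carbon monoxide from a furan-2,3-dione to an alpha-oxoketene.

The single change between the two structures is the group on C1: the trifluoromethoxy member carries a trifluoromethoxy group there, bound through its oxygen, and the 4-fluorophenyl member carries a 4-fluorophenyl group, bound through a ring carbon. Everything else in the two reactants is the same. Each reactant is a five-membered ring of four carbons and one oxygen. Round the ring, C1 is double-bonded to C2, C2 bears a chlorine and is joined to C6, C6 is a carbonyl carbon with O7, C8 is a second carbonyl carbon with O10, and O3 links C8 back to C1. In both members two bonds break, O3-C8 and C8-C6, and no new bond forms between atoms that were apart. C8 departs with O10 as carbon monoxide, the first product, in which C8-O10 is drawn as a triple bond. The ring opens to a chain: O3-C1 rises to a double bond, C2-C1 drops to a single bond, and C6-C2 rises to a double bond. The varied group sits on C1, which is an end of neither breaking bond and is bonded to O3, an end of O3-C8. The second product of each member is an alpha-oxoketene: C1 is now a carbonyl carbon holding the varied group and O3, and it is joined to C2, which keeps its chlorine and carries C6 and O7 as the ketene end.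

Either member's barrier starts from the reactant at its lowest located minimum; gaps of 1.0 kcal/mol or less are left uncalled; each structure is optimised at B3LYP-D3(BJ)/def2-SVP, and the harmonic frequencies are computed on it at the same level; the barriers are given at B3LYP-D3(BJ)/def2-SVP, in the gas phase, all of them; the zero-point-corrected energy is the electronic energy plus the zero-point energy of the harmonic vibrations.

In electronic energy one finds a barrier of 17.9 kcal/mol for the trifluoromethoxy member and of 35.4 kcal/mol for the 4-fluorophenyl member: the trifluoromethoxy member has the lower barrier, by 17.5 kcal/mol.

For the trifluoromethoxy member the barrier in the zero-point-corrected energy is 15.4 kcal/mol, for the 4-fluorophenyl member it is 32.4 kcal/mol; between the two lies a gap of 17.0 kcal/mol, the trifluoromethoxy member being the lower.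

With the change of the kind of energy the trifluoromethoxy member's barrier moves by -2.5 kcal/mol and the 4-fluorophenyl member's by -3.0 kcal/mol; the gap between the two, counted as the 4-fluorophenyl member's barrier less the trifluoromethoxy member's, changes from +17.5 kcal/mol to +17.0 kcal/mol, by 0.5 kcal/mol.

Among 345 counted pairs that 238 reactions of the class form, a single barrier moves by a median of 2.8 kcal/mol, the gap of a pair by a median of 0.1 kcal/mol, signs left aside; eight of ten gaps stay within 0.2 kcal/mol; of the 196 pairs whose gap is called in electronic energy, the order in the zero-point-corrected energy is the same in 191, the reverse in none and too close to call in 5; the count takes in this pair too.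

If a further pair of this class is in question, the gap in electronic energy carries over to the zero-point-corrected energy as it is, within 0.2 kcal/mol in eight cases of ten; against a gap's 0.1 kcal/mol, a barrier's own median move is 2.8 kcal/mol: twice as much or more; how true the harmonic treatment is lies outside these numbers.

For this pair the gap's move is 0.5 kcal/mol: beyond the 0.2 kcal/mol that covers eight cases of ten; and the order stands: the lower barrier is the trifluoromethoxy member's in electronic energy and in the zero-point-corrected energy.

How often such an estimate holds was counted on some computed cases of the class; for further cases it may hold less often.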